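`[CoH:4]<-1(<-[P:3](c2ccccc2)(c2ccccc2)c2ccccc2)(<-[C-]#[O+])(<-[C-]#[O+])<-[CH:1](=[CH2:5]1)c1nc2c(ncnc2N)n1[C@H]1O[C@@H](CO)CC1`

The vinyl group on the purine of a vinyl dideoxyadenosine is held side-on by Co4 through C1 and C5, with the purine on C1 and the hydride H4 on Co4. This cobalt hydride alkene complex reacts as follows: `[CoH:4]<-1(<-[P:3](c2ccccc2)(c2ccccc2)c2ccccc2)(<-[C-]#[O+])(<-[C-]#[O+])<-[CH:1](=[CH2:5]1)c1nc2c(ncnc2N)n1[C@H]1O[C@@H](CO)CC1>>[Co:4]([CH2:5][CH2:1]c1nc2c(ncnc2N)n1[C@@H]1CC[C@H](CO)O1)(<-[P:3](c1ccccc1)(c1ccccc1)c1ccccc1)(<-[C-]#[O+])<-[C-]#[O+]`. As drawn, the step is an insertion of an alkene into a cobalt-hydrogen bond that gives the linear alkyl. In the starting complex Co4 holds triphenylphosphine and two carbon monoxide ligands. C1-H4 forms while Co4-H4 and Co4-C1 turn into an agostic contact. Behind both energies and geometries stands OrbMol v2, which is a neural network potential; OrbMol v2 imitates ωB97M-V/def2-TZVPD, and a small network taught at that level on similar steps corrected energies and geometries alike. All three points were treated with paired spins, as a singlet.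

The forecaster saw the drawing, the kind of step, the method and a note on the starting form, but no number. The forecaster pictured a trigonal bipyramid with H4 and P3 on the axis and the alkene in the equatorial plane with the carbonyls, and it reasoned that the alkene had to turn about its bond to Co4 to line up with Co4-H4. It judged that this turning cost much of the barrier, as back-donation from cobalt held the alkene best in that plane. It expected the phosphine opposite H4 to loosen the hydride and ease the migration somewhat. It reasoned that delivery to C1, the crowded carbon carrying the purine, broke the conjugation between the alkene and the electron-poor ring, and it settled on a moderate barrier. The forecaster weighed the new carbon-hydrogen and metal-carbon bonds against the lost metal-hydride bond, alkene hold and conjugation, and it judged the step slightly uphill, with a weak agostic or ring nitrogen contact giving partial compensation. It expected a saddle point early to middling in bond change, with Co4-H4 stretched only modestly and C1-H4 still long.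

The scale is gas-phase electronic energy, from the starting minimum. This step has a 14.5 kcal/mol barrier. The barrier belongs to a single starting conformer. On the barrier the forecaster said 13.0 kcal/mol, which is 1.5 kcal/mol too low. The end lies 6.4 kcal/mol above the start, leaving a barrier of 8.1 kcal/mol for the way back. For end minus start the forecast was 3.0 kcal/mol, 3.4 kcal/mol too low. At the start the alkene lies across the line from Co4 to H4, and at the transition state it is still partly turned. C1-H4 is 1.57 Å at the saddle and 1.18 Å at the end. On C1-H4 in the transition state the forecaster offered 1.68 Å, which is 0.11 Å too long. Co4-H4 runs from 1.46 Å through 1.47 Å in the transition structure to 1.71 Å. The guess of 1.53 Å for Co4-H4 in the transition structure lay 0.06 Å too long. Co4-C1 is 2.06 Å at the start, 2.06 Å at the saddle and 2.20 Å at the end. C1-C5 is 1.40 Å at the start, 1.42 Å in the transition structure and 1.50 Å at the end. At the transition state Co4-C5 is 2.01 Å, at the end 1.95 Å. The angle Co4-H4-C1 is 85° in the transition structure, and the angle C5-Co4-H4 is 81° at the saddle. It is not drawn, but at the end H4 and C1 are still held by Co4, an agostic contact. At the start P3 stands opposite H4 on Co4, and at the end it stands beside H4. Zero-point energy is not part of the electronic energies, and a hydrogen moves in this step. Forms with the ligands rearranged were not computed. No other reactive group of the molecule was tried. The remaining steps of the cycle were left out. The calculation did not choose which carbon ends on cobalt; the drawing set it.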